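In `N=[C:9](N)[NH2:8].C/[CH:6]=[CH:3]\N>>[H]/N=[C:9](/N)[CH:6](C)[CH:3](N)[NH2:8]` the bonds to be made are C6-C9 and C3-N8, the bond to be broken is C9-N8, and the double bond C3-C6 drops to a single bond. What changes in this step is this: a carbon-carbon bond forms, a carbon-nitrogen bond forms, a carbon-nitrogen bond breaks and a carbon-carbon double bond becomes a single bond; the class of this step holds steps that start from two molecules, taken from a public data set and computed anew, that share one pattern of such changes with it. The class takes in which changing bonds share an atom and leaves out all else in a structure; in size the members go up to 10 non-hydrogen atoms. Guanidine, `N=[C:9](N)[NH2:8]`, has the central carbon C9 bearing an imino group through a double bond and two amino groups, one of which contains the nitrogen N8. The enamine `C/[CH:6]=[CH:3]\N` has its carbon-carbon double bond between C3 and C6. C3 carries one hydrogen and an amino group, and C6 carries one hydrogen and a methyl group; as drawn, the amino and methyl groups stand on the same side of that double bond. At the saddle point the reacting atoms C3, C6, C9 and N8 form a ring of four atoms. The product `[H]/N=[C:9](/N)[CH:6](C)[CH:3](N)[NH2:8]` is an open-chain amidine whose new bonds are C6-C9 and C3-N8. In it, C3 bears two amino groups and one hydrogen, C6 bears the methyl group, one hydrogen and C9, and C9 bears C6 in the position that N8 held. Counted from the separated molecules: electronic energies, gas phase, geometries from B3LYP-D3(BJ)/def2-SVP throughout. +3.7 kcal/mol: by so much this step's barrier moves from B3LYP-D3(BJ)/def2-SVP, 49.1 kcal/mol, to ωB97M-V/def2-TZVP, 52.8 kcal/mol. Its class, 217 steps computed alike, has a median of +3.7 kcal/mol for that change, with eight of ten from +2.1 kcal/mol to +5.5 kcal/mol: this step lies inside that span. Take the barrier at B3LYP-D3(BJ)/def2-SVP of a next step computed alike and add the median of its class; the barrier at ωB97M-V/def2-TZVP should lie within 1.8 kcal/mol of that: in the class itself that held for eight of ten or more of the steps. If nothing is added, this step's barrier at B3LYP-D3(BJ)/def2-SVP is 3.7 kcal/mol off the one at ωB97M-V/def2-TZVP; once the median is added the distance is 0.0 kcal/mol (the sum: 52.8 kcal/mol): within the allowance. This step is itself among the 217 steps counted.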